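`C[C:1]1=[C:9](c2ccco2)[N:5](C)[C:6](=[O:7])[C:8]1=[O:4]`

The bonds to be broken are N5-C6 and C6-C8, in `C[C:1]1=[C:9](c2ccco2)[N:5](C)[C:6](=[O:7])[C:8]1=[O:4]>>C[C:1](/[C:9](c1ccco1)=[N:5]/C)=[C:8]=[O:4].[C-:6]#[O+:7]`. As drawn, from left to right, this step is a loss of carbon monoxide from a pyrrole-2,3-dione to an imidoylketene.

What is the reactant? `C[C:1]1=[C:9](c2ccco2)[N:5](C)[C:6](=[O:7])[C:8]1=[O:4]` is a five-membered ring of C1, C9, N5, C6 and C8. C1 bears a methyl group and is doubly bonded to C9. C9 bears a furan ring, attached through the carbon next to the furan oxygen, and is bonded to N5. N5 bears a methyl group. C6 and C8 are neighbouring carbonyl carbons: C6, with O7, stands between N5 and C8; C8, with O4, stands between C6 and C1.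

Which bonds have to be made? No pair of atoms that is unbonded in the reactant becomes bonded. Both of the bonds to break end at C6, so C6 departs with O7 and the ring opens.

What happens to the bonds that remain? N5-C9 rises to a double bond. C1-C9 drops to a single bond. C8-C1 rises to a double bond. C6-O7 rises to a triple bond.

What stands at the end? The products are `C/[N:5]=[C:9](/[C:1](C)=[C:8]=[O:4])c1ccco1` and `[C-:6]#[O+:7]`. The open chain is new in the former: N5 now bears only its methyl group and C9, and C8 bears only C1 and O4, in a cumulated carbon-carbon-oxygen unit. C6 and O7 stand apart as a diatomic molecule.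

Counted from the reactant at its lowest located minimum: electronic energies, gas phase, geometries from B3LYP-D3(BJ)/def2-SVP throughout. This step's barrier is 53.7 kcal/mol at B3LYP/def2-SVP and 53.2 kcal/mol at B3LYP-D3(BJ)/def2-SVP: it moves by -0.5 kcal/mol. Among the 84 steps of its class computed alike the median move is -0.5 kcal/mol; between -1.0 kcal/mol and -0.1 kcal/mol lie eight of ten: this step lies inside that span. Between B3LYP/def2-SVP and B3LYP-D3(BJ)/def2-SVP the class's median move is small, -0.5 kcal/mol: on a next step of this class computed alike it is the allowance that counts: 0.5 kcal/mol around the barrier at B3LYP/def2-SVP with the median added, as in eight of ten or more of these steps. For this step the sum is 53.2 kcal/mol and the barrier at B3LYP-D3(BJ)/def2-SVP 53.2 kcal/mol: 0.0 kcal/mol apart, within the allowance.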